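One bond has to be made in `c1coc(-c2cc[c:2]([N:6]=[N+:3]=[N-:1])[n:8]c2)c1>>c1coc(-c2cc[c:2]3[n:6][n:3][n:1][n:8]3c2)c1`, namely N8-N1, and none has to be broken outright; the bonds C2-N6, N6-N3 and N3-N1 stay in place and change in order. As drawn, from left to right, this step is an azide-tetrazole ring closure.

The reactant `[N-]=[N+]=Nc1ccc(-c2ccco2)cn1` is a pyridine ring that carries two substituents, an azide group and a furan ring. The product `c1coc(-c2ccc3nnnn3c2)c1` keeps the six-membered pyridine ring and the furan ring, and it adds a five-membered ring of four nitrogens and one carbon, fused to the pyridine ring. In the labelled reactant `c1coc(-c2cc[c:2]([N:6]=[N+:3]=[N-:1])[n:8]c2)c1`, N8 is the pyridine nitrogen and C2 is the ring carbon bonded to it. C2 carries the azide group through N6, and the azide chain runs from N6 through N3 to the terminal atom N1. As drawn, N3 bears a formal positive charge and N1 a formal negative charge. The atoms N8, C2, N6, N3 and N1 thus form an open chain, and a bond between its two ends closes a ring. The new bond N8-N1 joins the terminal azide nitrogen to the pyridine nitrogen. C2-N6 gains double-bond character. In the labelled product `c1coc(-c2cc[c:2]3[n:6][n:3][n:1][n:8]3c2)c1`, N8 is bonded to three atoms: C2, N1 and its neighbouring ring carbon. The two formal charges of the azide group are absent from the drawn product.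

As for what stands at the reacting atoms, N1 carries no group beyond its bond to N3, and N8 carries no substituent in the reactant. The other ring neighbour of C2 is a carbon bearing hydrogen, and the other ring neighbour of N8 is also a carbon bearing hydrogen. The furan ring stands on the pyridine carbon para to C2, which is one ring atom removed from N8 on the side away from C2. It is attached through the furan carbon next to the furan oxygen.

Energies are electronic, at B3LYP-D3(BJ)/def2-SVP in the gas phase, counted from the minimum at the reactant end of the path; how far a bond has come means the share made of its change in Wiberg bond order between the path's two ends. The barrier comes to 20.5 kcal/mol, the reaction energy to +1.4 kcal/mol. The saddle point in numbers: N8-N1 1.98 Å (bond order 0.45). There the forming bond has come 37% of its way; in its class, 382 steps computed alike, the median is 36% and eight of ten lie between 23% and 39%: this step lies inside that span. Of these steps the half with a reaction energy of +0.9 kcal/mol or under has its saddle points at a median of 25%, the other half at 38%: in this class the bonds have come less far at the saddle points of the steps with the lower reaction energies; this step is of the half with the higher reaction energies. The 87 classes computed alike, cut in three by their median reaction energies: in the most downhill third (-107.9 kcal/mol to -31.5 kcal/mol) the classes' saddle points lie at a median of 27%, in the middle third at 39%, in the third at the uphill end (-9.5 kcal/mol to +39.7 kcal/mol) at 51%; this step's class, at +0.9 kcal/mol, is of the last third; for related steps textbooks know this direction, the more downhill the earlier the saddle point, as the Hammond postulate. A next step of this step's class has 13 points to allow for around the class's median: eight of ten or more of its steps keep within that; less far the lower that next step's reaction energy. B3LYP-D3(BJ)/def2-SVP puts this step's reaction energy too high: on the same geometries ωB97M-V/def2-TZVP gives -4.6 kcal/mol. In electronic energy the step is therefore downhill, not uphill. At ωB97M-V/def2-TZVP the median reaction energy for this step's class would be about -5 kcal/mol in place of +0.9 kcal/mol, so over half of the steps counted for it are downhill, not uphill.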